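In the reactant `C[C:8]1(/C=N/N)[O:6][NH:1]1` three atoms, C8, O6 and N1, make up a small ring. C8 carries a methyl group and a side chain in which a carbon is doubly bonded to a nitrogen that in turn holds a terminal amino group. N1 bears one hydrogen, and O6 has only its two ring neighbours. In the product `C/[C:8](=C\N=[NH2+])[NH:1][O-:6]` the ring is gone: C8-O6 breaks, while O6 stays attached to N1 and is drawn with a negative formal charge. The positive formal charge is drawn at the terminal nitrogen of the side chain, and C8 is now drawn doubly bonded to the neighbouring side-chain carbon, while the side chain's C=N bond drops to a single bond and its N-N bond rises to a double bond. At the saddle point the reacting atoms C8 and O6 form a ring of three atoms with N1, which stays bonded to both; this is just the original ring as it opens. The saddle point and the minima on both sides of it were optimised at B3LYP-D3(BJ)/def2-SVP in the gas phase; every other level enters as a single point on those structures. How high is the barrier for opening this ring, and what does the step release or cost? How does each answer depend on the level that is named with it? The convention comes first: unless something else is named, an energy here is an electronic energy at B3LYP-D3(BJ)/def2-SVP in the gas phase, and a barrier is counted from the minimum at the reactant end of the path. At the geometry's own level the opening has a 33.6 kcal/mol barrier in electronic energy above the minimum at the reactant end of the path at B3LYP-D3(BJ)/def2-SVP in the gas phase. The accompanying energy change is a -17.2 kcal/mol reaction energy in electronic energy between the minima at the two ends of the path at B3LYP-D3(BJ)/def2-SVP in the gas phase. Next comes the same functional and basis set with the dispersion term left out, which yields a 34.0 kcal/mol barrier in electronic energy above the minimum at the reactant end of the path at B3LYP/def2-SVP//B3LYP-D3(BJ)/def2-SVP in the gas phase. In terms of the difference, set against B3LYP-D3(BJ)/def2-SVP, B3LYP/def2-SVP//B3LYP-D3(BJ)/def2-SVP moves the barrier, counted from the minimum at the reactant end of the path, by 0.4 kcal/mol, which counts as about the same, both in electronic energy in the gas phase. The reaction energy is then a -17.0 kcal/mol reaction energy in electronic energy between the minima at the two ends of the path at B3LYP/def2-SVP//B3LYP-D3(BJ)/def2-SVP in the gas phase. The two remaining levels use another basis set. For the one taken up next, the calculation finds a 42.2 kcal/mol barrier in electronic energy above the minimum at the reactant end of the path at M06-2X/def2-TZVP//B3LYP-D3(BJ)/def2-SVP in the gas phase. Set against B3LYP-D3(BJ)/def2-SVP, M06-2X/def2-TZVP//B3LYP-D3(BJ)/def2-SVP raises the barrier, counted from the minimum at the reactant end of the path, by 8.6 kcal/mol, both in electronic energy in the gas phase. Between the two ends of the path there is a -7.4 kcal/mol reaction energy in electronic energy between the minima at the two ends of the path at M06-2X/def2-TZVP//B3LYP-D3(BJ)/def2-SVP in the gas phase. The remaining single points return a 39.2 kcal/mol barrier in electronic energy above the minimum at the reactant end of the path at ωB97M-V/def2-TZVP//B3LYP-D3(BJ)/def2-SVP in the gas phase. Beside it stands a -7.1 kcal/mol reaction energy in electronic energy between the minima at the two ends of the path at ωB97M-V/def2-TZVP//B3LYP-D3(BJ)/def2-SVP in the gas phase. Set against B3LYP-D3(BJ)/def2-SVP, ωB97M-V/def2-TZVP//B3LYP-D3(BJ)/def2-SVP raises the barrier, counted from the minimum at the reactant end of the path, by 5.5 kcal/mol, both in electronic energy in the gas phase.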